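`C/[C:9](O)=[C:3](\C)N[C:1](N)=[O:7]`

The bonds to make and the double bonds to give up sit at C9, C3, C1 and O7 in `C/[C:9](O)=[C:3](\C)N[C:1](N)=[O:7]>>C[C:9]1(O)[O:7][C:1]2(N)N[C:3]21C`. Sorted by what happens to the bonds, this step stands with steps that start from one molecule, from a public data set, recomputed alike, in which likewise a carbon-carbon bond forms, a carbon-oxygen bond forms, a carbon-carbon double bond becomes a single bond and a carbon-oxygen double bond becomes a single bond. Membership goes by the changing bonds and by which of them share an atom, not by what else the molecule bears; the largest member has 9 non-hydrogen atoms.

The reactant is one neutral open-chain molecule, an enol joined to a urea. C9 carries a methyl group and a hydroxyl group and is double-bonded to C3. C3 carries a second methyl group and a nitrogen with one hydrogen on it, and that nitrogen links C3 to C1. C1 is the carbonyl carbon of the urea: it holds O7 by a double bond and also carries an amino group. Two new bonds form. C1-C3 forms across the linking nitrogen, and C9-O7 forms between the two ends of the chain. C9-C3 drops to a single bond, and C1-O7 drops to a single bond. The product `C[C:9]1(O)[O:7][C:1]2(N)N[C:3]12C` is a fused bicyclic molecule: a three-membered ring of C1, C3 and the linking nitrogen shares the C1-C3 bond with a four-membered ring of C9, O7, C1 and C3. O7 is now a ring oxygen between C1 and C9. C9 bears methyl and hydroxyl groups, C3 bears a methyl group, and C1 bears the amino group.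

Counted from the minimum at the reactant end of the path: electronic energies, gas phase, geometries from B3LYP-D3(BJ)/def2-SVP throughout. This step's barrier is 81.0 kcal/mol at M06-2X/def2-TZVP and 79.5 kcal/mol at ωB97M-V/def2-TZVP: it moves by -1.5 kcal/mol. Of its class 118 steps are computed alike: for them that move has a median of -1.8 kcal/mol, and eight of ten lie between -2.7 kcal/mol and -0.7 kcal/mol: this step lies inside that span. What carries over to a next step computed alike is the barrier at M06-2X/def2-TZVP plus the class's median, with an allowance of 1.1 kcal/mol, as an estimate of the barrier at ωB97M-V/def2-TZVP: of the steps counted, eight of ten or more bear that out. Left as it stands, this step's 81.0 kcal/mol at M06-2X/def2-TZVP lies 1.5 kcal/mol from its barrier at ωB97M-V/def2-TZVP; with the median added the sum reads 79.2 kcal/mol and misses by 0.3 kcal/mol: within the allowance. This step is one of the 118 steps counted.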